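Two bonds have to be made in `C[C:6](=[O:2])[C:7](c1ccccn1)=[C:10]=[O:5].C[C:1](C(F)(F)F)=[O:4]>>C[C:6]1=[C:7](c2ccccn2)[C:10](=[O:5])[O:4][C@:1](C)(C(F)(F)F)[O:2]1`, O2-C1 and C10-O4. As drawn, from left to right, this step is a [4+2] cycloaddition of an alpha-oxoketene with a carbonyl compound to a 1,3-dioxin-4-one. Every other change on the way to the product is a change of bond order between atoms that stay bonded.

The ketene `C[C:6](=[O:2])[C:7](=[C:10]=[O:5])c1ccccn1` carries three substituents' worth of structure around C7. That carbon is joined by a double bond to C10, and C10 is joined by a double bond to O5. The other two substituents on C7 are a pyridine ring, attached through the ring carbon next to the nitrogen, and an acetyl group, whose carbonyl carbon is C6 and whose carbonyl oxygen is O2. C6 bears a methyl group and is joined to C7 by a single bond. The ketone `C[C:1](=[O:4])C(F)(F)F` is trifluoroacetone: its carbonyl carbon C1 bears a methyl group and a trifluoromethyl group, and O4 is its carbonyl oxygen.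

The ketene supplies the chain O2, C6, C7, C10, and the ketone supplies C1 and O4. Along the chain, O2-C6 drops to a single bond, C6-C7 rises to a double bond, and C7-C10 drops to a single bond. In the ketone, C1-O4 drops to a single bond.

The product `C[C:6]1=[C:7](c2ccccn2)[C:10](=[O:5])[O:4][C@:1](C)(C(F)(F)F)[O:2]1` has a new six-membered ring of O2, C1, O4, C10, C7 and C6. C1 now bears both ring oxygens, the methyl group and the trifluoromethyl group, and is drawn as a stereocentre of one configuration. C10 is now a ring carbonyl carbon bonded to O4.

The geometries come from B3LYP-D3(BJ)/def2-SVP; the barriers, electronic energies in the gas phase, count from the separated molecules. +4.2 kcal/mol: by so much this step's barrier moves from B3LYP-D3(BJ)/def2-SVP, 4.1 kcal/mol, to ωB97M-V/def2-TZVP, 8.3 kcal/mol. Among the 44 steps of its class computed alike the median move is +4.6 kcal/mol; between +3.7 kcal/mol and +5.6 kcal/mol lie eight of ten: this step lies inside that span. A next step of this class computed alike: its barrier at B3LYP-D3(BJ)/def2-SVP plus the class's median, give or take 1.0 kcal/mol, is what to expect at ωB97M-V/def2-TZVP: it held in eight of ten or more of these steps. This step's own sum, 8.7 kcal/mol, misses its barrier at ωB97M-V/def2-TZVP by 0.4 kcal/mol: within the allowance; with nothing added the two barriers lie 4.2 kcal/mol apart; this step is one of the 44 steps counted.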